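`C[N@@+:4](c1cccc(F)c1)([CH2:2][C:7]#[CH:5])[O-:3]`

Look at N4 on the left of the arrow, and you find four groups on it: a methyl group, a phenyl ring with a fluorine meta to the nitrogen, the oxygen O3 and the methylene carbon C2. Here is the whole step as drawn: `C[N@@+:4](c1cccc(F)c1)([CH2:2][C:7]#[CH:5])[O-:3]>>C[N:4](c1cccc(F)c1)[O:3][CH:5]=[C:7]=[CH2:2]`. As drawn, from left to right, this step is a [2,3] shift of propargylamine N-oxides to O-allenyl hydroxylamines. What is the molecule on the left? It is an amine oxide, with a formal plus charge on N4 and a formal minus charge on O3. The methylene carbon C2 joins N4 to the alkyne, whose inner carbon is C7 and whose terminal carbon, C5, carries one hydrogen. And the molecule on the right? It is a neutral hydroxylamine: N4 carries the methyl group, the aryl ring and O3, and O3 carries an allenyl group. Which bonds are new, and which are gone? C5-O3 is the new bond, and C2-N4 breaks. What has become of the carbon chain? C5-C7, drawn triple on the left, is drawn double on the right, and C7-C2, drawn single on the left, rises to a double bond. C7 is now the central carbon of the allene, C5 carries O3 and its hydrogen, and C2 ends the chain as a methylene group.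

The energies are electronic, in the gas phase; a reaction energy is the difference between the reactant and the product, each at its lowest located minimum; the two levels differ in how the energy is computed, not in the structures: the geometries are those of B3LYP-D3(BJ)/def2-SVP. At B3LYP/def2-SVP this step's reaction energy is -29.3 kcal/mol; at B3LYP-D3(BJ)/def2-SVP it is -26.3 kcal/mol; the shift is +3.0 kcal/mol. In this class, with 36 steps counted, the median shift is +2.6 kcal/mol and eight of ten fall between +0.5 kcal/mol and +3.1 kcal/mol; among those counted, this step lies inside that span. On a further step of the class, its reaction energy at B3LYP/def2-SVP plus 2.6 kcal/mol stands for the one at B3LYP-D3(BJ)/def2-SVP, usually to within 2.1 kcal/mol (how far that span reaches from its median); the margin is on the shift between the two levels alone, not on how accurate either level is; 2.1 kcal/mol of margin on a median of 2.6 kcal/mol is more than half: what carries to a further step is the direction of the shift more than its size. This step by the rule: -29.3 kcal/mol plus 2.6 kcal/mol comes to -26.7 kcal/mol; the calculation at B3LYP-D3(BJ)/def2-SVP has -26.3 kcal/mol; the difference, 0.4 kcal/mol, is inside the margin; taken over unchanged, the value at B3LYP/def2-SVP would lie 3.0 kcal/mol from the one at B3LYP-D3(BJ)/def2-SVP.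

How often such an estimate holds was counted on some computed cases of the class; for further cases it may hold less often.

On the same geometries the more reliable ωB97M-V/def2-TZVP gives this step a reaction energy of -19.1 kcal/mol.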